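Step to keep in my head: `c12c(c(c(c(n2)C(=O)Nc2ccc(-c3ccccc3)cc2)C)[C@@:5]([NH2+:10]CCC)([O-:11])OCC(F)(F)F)cccc1.c1[c:7](=[O:4])[nH:1]ccc1>>c1cc2c(c([C@:5](OCC(F)(F)F)([OH:11])[NH:10]CCC)c(c(C(=O)Nc3ccc(-c4ccccc4)cc3)n2)C)cc1.[OH:4][c:7]1[n:1]cccc1`.

The forecaster's first thought on these structures was that the pyridone would work with both of its ends. As drawn, the step is a proton relay via 2-pyridone which converts a zwitterionic tetrahedral adduct into the neutral one. Reading the drawing: C5 carries N10, O11, the trifluoroethoxy group and the fused ring system. In the substrate N10 bears the positive charge and O11 the negative one. The pyridone is a six-membered ring, with H1 on N1 and O4 on C7. Two bonds form, O11-H1 and H10-O4, and two break, N10-H10 and N1-H1. In the products N10 is neutral, the former H1 sits on O11, and the former H10 sits on O4 of the hydroxypyridine.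

The forecaster expected the charge-separated adduct to be a very high-energy species in the gas phase. It reasoned, mistakenly, that O11 would be a far stronger base than the pyridone nitrogen anion, whereas O11, with an ammonium on the same carbon, is the weaker base of the two. From that mistaken premise it reasoned that H1 should move to O11 first, with almost no resistance. The forecaster pictured a concerted but very asynchronous transfer, with H1 essentially on O11 in the transition structure. The forecaster reasoned that an ammonium next to a neutralised carbon would be a good acid toward this anion. It expected N10-H10 to be stretched moderately, with H10 closer to N10 than to O4. The forecaster expected the overall step to be strongly exothermic and the ring of weak contacts to be pre-organised, and it concluded that those two features should keep the barrier down.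

Now the calculation. A neural network potential named OrbMol v2 gave the coordinates and energies. For the energies: the measure is gas-phase electronic energy, from the path's first minimum; at the start of the path the molecules form one complex.

The two minima first: the computation gives a -3.7 kcal/mol reaction energy from one end of the path to the other, the products staying together as one complex. As for the climb, this step shows a barrier of 4.4 kcal/mol. The blind guess of 3.0 kcal/mol for the barrier came out 1.4 kcal/mol too low. Just one starting arrangement and conformer of the partners was followed.

On to the atoms. The reactant side has an N10-H10 length of 1.04 Å at the start of the path and an N1-H1 distance of 1.05 Å at the reactant end of the path. The product side has O11-H1 of length 0.99 Å at the end of the path and an H10-O4 distance of 1.00 Å in the path's last minimum.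

The saddle point is the third picture to set beside these two. The Wiberg bond orders stem from GFN2-xTB. For the pair of bonds that form, the optimised structure carries a bond order of 0.50 for O11-H1 in the transition structure and a bond order of 0.23 for H10-O4. The pair that break carry a bond order of 0.66 for N10-H10 and a bond order of 0.37 for N1-H1. The two bonds between heavy atoms, C5-O11 and O4-C7, come with a bond order of 1.13 for C5-O11 and a bond order of 1.36 for O4-C7.

Lengths at the same picture, starting on the side of H1: the computed structure has O11-H1 measuring 1.16 Å in the transition state. The guess of 1.06 Å for O11-H1 proved 0.10 Å too short. Across the two forming bonds, H10-O4 in the transition state, 1.43 Å, is longer than O11-H1, 1.16 Å. On the side of the two breaking bonds, N10-H10 at the transition state, 1.12 Å, is shorter than N1-H1, 1.34 Å. The blind forecast of 1.20 Å for N10-H10 at the saddle came out 0.08 Å too long. The potential imitates ωB97M-V with def2-TZVPD. A fit to DFT on similar steps lowered the energy of the saddle point by three tenths of a kcal/mol. The electronic energies contain no zero-point energy, while a hydrogen moves in this step.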